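What happens to this ring when it loses its sulfur, and which bonds change between which atoms?

Let us take it patiently and begin with the groups in the drawing: `C[C:2]1=[C:5](c2ccc(C(F)(F)F)cc2)[CH2:9][S:8](=O)(=O)[CH2:7]1>>C[C:2]([C:5](c1ccc(C(F)(F)F)cc1)=[CH2:9])=[CH2:7].O=[S:8]=O`.

As drawn, from left to right, this step is a cheletropic loss of sulfur dioxide from a 3-sulfolene to a diene.

In the reactant the ring has five atoms: C2, C5, C9, S8 and C7. S8 is the sulfone sulfur, with two oxygens on it, and its ring neighbours are C7 and C9, each a methylene carbon with two hydrogens. Next to C7 stands C2, which bears a methyl group. Next to C9 stands C5, which bears a phenyl ring with a trifluoromethyl group para to C5. C2 and C5 are joined by the one carbon-carbon double bond of the ring.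

Now read across the arrow. Two bonds break: C9-S8 and C7-S8. S8 leaves with its two oxygens as sulfur dioxide, `O=S=O`. Among the carbons, no bond forms between atoms that were apart in the reactant. The bonding between them is redrawn instead: C9-C5 rises to a double bond, C2-C7 rises to a double bond, and C5-C2 drops to a single bond. The organic product is `[CH2:7]=[C:2](C)[C:5](=[CH2:9])c1ccc(C(F)(F)F)cc1`, an open chain of the four carbons C7, C2, C5 and C9, with C7 and C9 as its two methylene ends.

Every barrier here is an electronic energy at B3LYP-D3(BJ)/def2-SVP; no structure was relaxed in a solvent model: each such model acts on the gas-phase geometries as they are; as its zero a barrier has the reactant at its lowest located minimum.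

This step's barrier stands at 20.3 kcal/mol in the gas phase and at 21.6 kcal/mol in a conductor-like polarizable continuum model of toluene; that makes a shift of +1.3 kcal/mol.

Taking the 494 counted steps of the class together, eight of ten shifts lie from +0.1 kcal/mol to +1.2 kcal/mol, around a median of +0.7 kcal/mol; this step belongs to those counted and lies above that span.

As for a further step of this class, its barrier in the gas phase plus 0.7 kcal/mol stands for the one in the conductor-like model of toluene, plus or minus 0.6 kcal/mol, the farthest that the span runs from its median; what the margin covers is the shift's spread among the counted steps, not a model's error; at 0.6 kcal/mol the margin is over half of the median's 0.7 kcal/mol: the rule says which way the barrier shifts rather than how far.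

Carried out on this step, the rule gives 20.3 kcal/mol plus 0.7 kcal/mol, that is 21.0 kcal/mol; the calculation in the conductor-like model of toluene gives 21.6 kcal/mol, so that 0.6 kcal/mol lies between the two, inside the margin; without the 0.7 kcal/mol of the rule the gap is 1.3 kcal/mol; a step past the span's end nearer the median may still be inside the margin, which goes by the longer side. B3LYP-D3(BJ)/def2-SVP puts this step's gas-phase barrier too low: on the same geometries ωB97M-V/def2-TZVP gives 35.0 kcal/mol.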